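`FC(F)(F)c1ccc([N:8]=[N+:7]=[N-:3])cc1.NC(=O)[CH:4]=[CH2:5]`

Two new bonds have to be made, N8-C4 and N3-C5, in the reaction `FC(F)(F)c1ccc([N:8]=[N+:7]=[N-:3])cc1.NC(=O)[CH:4]=[CH2:5]>>NC(=O)[C@H:4]1[N:8](c2ccc(C(F)(F)F)cc2)[N:7]=[N:3][CH2:5]1`. The step drawn here, read from left to right, is a 1,3-dipolar cycloaddition of an azide to an alkene. The azide partner is a benzene ring with the azide chain on one carbon and the trifluoromethyl group on the carbon para to it. In that chain, N8 is joined to the benzene ring, N7 in the middle carries a formal positive charge, and N3 at the end carries a formal negative charge. The alkene partner is acrylamide: C4 is the alkene carbon that bears the amide group and one hydrogen, and C5 is a methylene end. The product is one neutral molecule built on a five-membered ring of three nitrogens and two carbons, and neither formal charge of the azide remains in it. N8-C4 is a new bond that links the nitrogen bearing the aryl group to the carbon bearing the amide group. N3-C5 is a new bond that links the end nitrogen to the methylene carbon. N8-N7 drops to a single bond, and C4-C5 drops to a single bond; the drawing shows neither pair of atoms coming apart. N3-N7 is the one double bond of the ring. In the product, N8 has three single bonds, to the aryl carbon, N7 and C4. C4 has four different neighbours, N8, C5, the amide carbon and hydrogen, and it is drawn with one defined configuration. Electronic energies in the gas phase are used throughout; reaction energies are differences between the separate, relaxed molecules of the two sides; both levels are run on one set of geometries, from B3LYP-D3(BJ)/def2-SVP. For this step the calculation gives a reaction energy of -29.2 kcal/mol at B3LYP-D3(BJ)/def2-SVP and of -31.7 kcal/mol at ωB97M-V/def2-TZVP: the reaction energy shifts by -2.5 kcal/mol. In this class, with 636 steps counted, shifts run from -3.9 kcal/mol to -1.6 kcal/mol in eight cases of ten, with a median of -2.8 kcal/mol; this step is among those counted and lies inside that span. With a further step of this class in hand, its reaction energy at B3LYP-D3(BJ)/def2-SVP less 2.8 kcal/mol stands for the one at ωB97M-V/def2-TZVP, with a margin of 1.2 kcal/mol, as far as that span reaches from the median; the margin is on the shift between the two levels alone, not on how accurate either level is. Applied to this step, the rule turns -29.2 kcal/mol into -32.0 kcal/mol (less 2.8 kcal/mol); the calculation at ωB97M-V/def2-TZVP has -31.7 kcal/mol, a gap of 0.3 kcal/mol, inside the margin.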